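Start with the groups in `Clc1ccc(/[CH:6]=[S+:9]/[O-:8])cc1.c1coc([C:5]#[CH:1])c1>>Clc1ccc([C@@H:6]2[S:9][O:8][C:5](c3ccco3)=[CH:1]2)cc1`. C6 carries a chlorophenyl ring and one hydrogen, and it is double-bonded to S9, which bears the formal plus charge, with O8 holding the formal minus. On the alkyne, C5 carries the furan ring and C1 carries a single hydrogen.

As drawn, from left to right, this step is a 1,3-dipolar cycloaddition of a sulfine (a thiocarbonyl oxide) to an alkyne.

Two bonds form, C6-C1 and O8-C5, and these close a five-membered ring of C6, S9, O8, C5 and C1. C6-S9 drops to a single bond, and C1-C5 drops from a triple to a double bond.

The forecaster reasoned that the weak carbon-sulfur pi bond would make the sulfine reactive. It expected some cost from lost conjugation with the chlorophenyl ring. The forecaster judged the step a moderately activated case. For the overall energy, the forecaster reasoned that trading two pi bonds for two sigma bonds would make the step strongly downhill, and that the weak pi bond should push it further. It thought the new ring would be less than robust.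

One saddle point can be quoted as several numbers, so the bookkeeping comes next. For the record, energies are given in electronic energy at ωB97M-V/def2-TZVP//B3LYP-D3(BJ)/def2-SVP in the gas phase, unless something else is named, and a barrier is counted from the separated molecules. The calculation gives a barrier of 19.3 kcal/mol in electronic energy above the separated molecules at ωB97M-V/def2-TZVP//B3LYP-D3(BJ)/def2-SVP in the gas phase. The blind forecast of 16.0 kcal/mol for the barrier in electronic energy above the separated molecules at ωB97M-V/def2-TZVP//B3LYP-D3(BJ)/def2-SVP in the gas phase came out 3.3 kcal/mol too low.

Zero-point energy is the vibrational energy a molecule keeps even at absolute zero. Including it, the step has a barrier of 19.8 kcal/mol in electronic energy with zero-point energy above the separated molecules at ωB97M-V/def2-TZVP//B3LYP-D3(BJ)/def2-SVP in the gas phase. Enthalpy comes next, with a barrier of 19.7 kcal/mol in enthalpy above the separated molecules at ωB97M-V/def2-TZVP//B3LYP-D3(BJ)/def2-SVP in the gas phase. The harmonic treatment of free energy brings a barrier of 31.7 kcal/mol in free energy (harmonic, 1 atm) above the separated molecules at ωB97M-V/def2-TZVP//B3LYP-D3(BJ)/def2-SVP in the gas phase. Handling the low modes after Grimme brings a barrier of 33.4 kcal/mol in free energy (low modes after Grimme, 1 atm) above the separated molecules at ωB97M-V/def2-TZVP//B3LYP-D3(BJ)/def2-SVP in the gas phase. The standard state is the last switch, with a barrier of 29.8 kcal/mol in free energy (harmonic, 1 M) above the separated molecules at ωB97M-V/def2-TZVP//B3LYP-D3(BJ)/def2-SVP in the gas phase and a barrier of 31.5 kcal/mol in free energy (low modes after Grimme, 1 M) above the separated molecules at ωB97M-V/def2-TZVP//B3LYP-D3(BJ)/def2-SVP in the gas phase.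

Now change the method and leave the structures alone. Keeping the structures of the saddle point and of the minima on both sides as B3LYP-D3(BJ)/def2-SVP gave them, the barrier in electronic energy above the separated molecules in the gas phase is 9.5 kcal/mol at B3LYP-D3(BJ)/def2-SVP, 14.9 kcal/mol at B3LYP-D3(BJ)/def2-TZVP, 20.1 kcal/mol at ωB97X-D/def2-TZVP and 19.3 kcal/mol at ωB97M-V/def2-TZVP. Counted as a shift, going from B3LYP-D3(BJ)/def2-SVP to B3LYP-D3(BJ)/def2-TZVP//B3LYP-D3(BJ)/def2-SVP, in electronic energy in the gas phase, raises the barrier, counted from the separated molecules, by 5.4 kcal/mol. Likewise, going from B3LYP-D3(BJ)/def2-SVP to ωB97X-D/def2-TZVP//B3LYP-D3(BJ)/def2-SVP, in electronic energy in the gas phase, raises the barrier, counted from the separated molecules, by 10.6 kcal/mol.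

Solvent comes last, through four continuum models. Going from the gas phase to a conductor-like polarizable continuum model of acetonitrile at B3LYP-D3(BJ)/def2-SVP, in electronic energy, raises the barrier, counted from the separated molecules, by 1.5 kcal/mol, and going from the gas phase to the SMD (solvation model based on density) continuum model of acetonitrile at B3LYP-D3(BJ)/def2-SVP, in electronic energy, moves the barrier, counted from the separated molecules, by 0.9 kcal/mol, which counts as about the same. Going from the gas phase to a conductor-like polarizable continuum model of toluene at B3LYP-D3(BJ)/def2-SVP, in electronic energy, moves the barrier, counted from the separated molecules, by 0.9 kcal/mol, which counts as about the same, and going from the gas phase to the SMD (solvation model based on density) continuum model of toluene at B3LYP-D3(BJ)/def2-SVP, in electronic energy, moves the barrier, counted from the separated molecules, by 0.7 kcal/mol, which counts as about the same.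

Where does the step lead? The path ends with a reaction energy in electronic energy between the minima at the two ends of the path at ωB97M-V/def2-TZVP//B3LYP-D3(BJ)/def2-SVP in the gas phase that comes to -47.2 kcal/mol. It also carries a reaction energy in electronic energy between the minima at the two ends of the path at B3LYP-D3(BJ)/def2-SVP in the gas phase that comes to -53.6 kcal/mol. The two sides give a reaction energy in electronic energy between the separate, relaxed molecules of the two sides at ωB97M-V/def2-TZVP//B3LYP-D3(BJ)/def2-SVP in the gas phase that comes to -54.5 kcal/mol. The blind forecast of -38.0 kcal/mol for the reaction energy in electronic energy between the separate, relaxed molecules of the two sides at ωB97M-V/def2-TZVP//B3LYP-D3(BJ)/def2-SVP in the gas phase came out 16.5 kcal/mol too high.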